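`NC(=O)[C@@H:2]1[CH:3]=[CH:1][CH2:9]1>>NC(=O)/[CH:2]=[CH:3]/[CH:1]=[CH2:9]`

`c1ccc(C[C@H:2]2[CH:3]=[CH:1][CH2:9]2)cc1>>c1ccc(C/[CH:2]=[CH:3]/[CH:1]=[CH2:9])cc1`

Read from left to right, both reactions drawn here are of one class: each is an electrocyclic ring opening of a cyclobutene.

One thing changes between the two structures: the carbamoyl member carries a carbamoyl group on C2, and the benzyl member carries a benzyl group on that carbon. The rest of each starting material is the same four-membered carbon ring. In that ring C2 is the saturated carbon holding the group and a hydrogen, C3 and C1 share the ring double bond, and C9 is the ring methylene, bonded to C1 and back to C2. The carbamoyl group is a primary amide attached through its carbonyl carbon. The benzyl group is a phenyl ring attached through a methylene.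

In both reactions C2-C9 breaks and the ring opens. No new link appears between atoms that were apart. C2-C3 rises to a double bond, C1-C9 rises to a double bond, and C3-C1 drops to a single bond. The varied group sits directly on a reacting atom: C2 is one end of the breaking bond.

The products are open-chain dienes, with the carbons running C2, C3, C1, C9 and a methylene end at C9. The carbamoyl member gives a dienyl amide, its carbonyl carbon bonded straight to C2. The benzyl member gives a diene with the phenyl ring one methylene away from C2. Each product has its C2-C3 double bond drawn trans.

At 1.0 kcal/mol or less a gap counts as too close to call; electronic energy and the level B3LYP-D3(BJ)/def2-SVP hold for every barrier here; both members' barriers are counted from the reactant at its lowest located minimum; the geometries come from the gas phase for both media.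

In the gas phase the barrier is 31.7 kcal/mol for the carbamoyl member and 33.4 kcal/mol for the benzyl member, a gap of 1.7 kcal/mol with the carbamoyl member as the lower.

In a conductor-like polarizable continuum model of acetonitrile one finds a barrier of 30.8 kcal/mol for the carbamoyl member and of 33.0 kcal/mol for the benzyl member, a gap of 2.2 kcal/mol with the carbamoyl member as the lower.

The change from the gas phase to the conductor-like model of acetonitrile moves the carbamoyl member's barrier by -0.9 kcal/mol and the benzyl member's by -0.4 kcal/mol; the benzyl member's barrier less the carbamoyl member's makes a gap of +1.7 kcal/mol before the change and of +2.2 kcal/mol after, a move of 0.5 kcal/mol.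

Across 177 counted pairs of 120 reactions in this class, 0.2 kcal/mol is the median size of a barrier's move and 0.2 kcal/mol that of a gap's; eight of ten gaps move by 0.4 kcal/mol or less; of the 110 pairs whose gap is called in the gas phase, the order is kept in the conductor-like model of acetonitrile by 108, turned round by none and too close to call for 2; the count holds this pair too.

If a further pair of this class is in question, the gap in the conductor-like model of acetonitrile is estimated as the gap in the gas phase, plus or minus 0.4 kcal/mol in eight cases of ten; a barrier by itself moves by 0.2 kcal/mol in the median, no further than a gap (0.2 kcal/mol); how true the continuum model is lies outside these numbers.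

Worked on this pair: a move of 0.5 kcal/mol, beyond the 0.4 kcal/mol that eight of ten keep; and the order stands: the lower barrier is the carbamoyl member's in the gas phase and in the conductor-like model of acetonitrile.

How often such an estimate holds was counted on some computed cases of the class; for further cases it may hold less often.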